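Start with what the forecaster had in hand, and what it lacked. It saw the open chain `C/[N:3]=[C:5](C)/[C:8](O)=[CH:6]\O` and the ring `C[N:3]1[C:5](C)=[C:8](O)[C@@H:6]1O`, the list of bonds that change, and the questions put to it. It saw no energy, no length and no bond order of the calculation.

What can you read off the drawings yourself? N3 is doubly bonded to C5, C5 is singly bonded to C8, and C8 is doubly bonded to C6. N3 and C5 each carry a methyl group, C8 and C6 each carry a hydroxyl group. In the product the new bond C6-N3 closes a ring of four atoms. C8-C6 drops to a single bond, C8-C5 rises to a double bond, and C5-N3 drops to a single bond. No bond breaks outright.

How did the forecaster go on from there? The forecaster pictured a four-electron ring closure with a conrotatory twist of the two chain ends. It reasoned that a small ring with a double bond inside it would be bought at the expense of the open chain's conjugation. The closure should therefore cost energy, and the forecaster concluded that the transition state would lie toward the product side. The barrier was expected to be high on the same grounds. The forecaster thought that the hydroxyl group on C6 would stabilize the open form over the ring, and it reasoned that this would push the barrier up. For the geometry, the forecaster argued that the twisting of the ends and the pyramidalization at C6 would come ahead of good overlap, so the new bond should still be long at the saddle point. It guessed a value somewhat under that of a carbon-carbon closure of the same kind.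

Now to the calculation, geometry to begin with. As to the course of the path, the path has a single stage. The saddle point has C6-N3 at 2.13 Å at the transition state, and the closed ring has C6-N3 at 1.52 Å at the product end of the path.

How far have the four bonds come at that point? One convention is needed here: bond orders are Wiberg bond orders in the IAO basis and charges are IAO charges, at B3LYP-D3(BJ)/def2-SVP. The calculation gives C6-N3 with a bond order of 0.47 at the transition state and C8-C6 with a bond order of 1.24. Along the other side of the ring it gives C8-C5 with a bond order of 1.40 and C5-N3 with a bond order of 1.40. For the new bond, C6-N3 has covered 46% of the way to its product bond order.

And the charges on the two ends that join? The open chain shows a charge of 0.06 e on C6 at the reactant end of the path and a charge of -0.30 e on N3. The saddle point shows a charge of 0.14 e on C6 at the transition state and a charge of -0.29 e on N3.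

How high is the climb? For the energies, the level is ωB97M-V/def2-TZVP//B3LYP-D3(BJ)/def2-SVP in the gas phase and the energies are given in electronic energy, unless something else is named; a barrier is counted from the minimum at the reactant end of the path. The calculation gives a barrier of 56.8 kcal/mol in electronic energy above the minimum at the reactant end of the path at ωB97M-V/def2-TZVP//B3LYP-D3(BJ)/def2-SVP in the gas phase. Do other functionals give another height? On this one geometry the barrier in electronic energy above the minimum at the reactant end of the path in the gas phase comes to 59.9 kcal/mol at B3LYP-D3(BJ)/def2-SVP, 58.8 kcal/mol at M06-2X/def2-TZVP and 56.8 kcal/mol at ωB97M-V/def2-TZVP. For the ring against the open chain, the calculation gives a reaction energy of 21.6 kcal/mol in electronic energy between the minima at the two ends of the path at ωB97M-V/def2-TZVP//B3LYP-D3(BJ)/def2-SVP in the gas phase.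

You can now go through the guesses one at a time. On the length of the new bond: the blind forecast of 2.05 Å for C6-N3 at the transition state came out 0.08 Å too short, which counts as a hit. On the place of the saddle point along the path: the blind forecast that the transition state would be late does not hold: the saddle point is central. On the height: the blind forecast of 40.0 kcal/mol for the barrier in electronic energy above the minimum at the reactant end of the path at ωB97M-V/def2-TZVP//B3LYP-D3(BJ)/def2-SVP in the gas phase came out 16.8 kcal/mol too low.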